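Cyano member: `C[C:10]1=[CH:3][CH2:5][S:6](=O)(=O)[CH2:1][CH:9]=[C:4]1C#N>>C/[C:10]([CH:3]=[CH2:5])=[C:4](\C#N)[CH:9]=[CH2:1].O=[S:6]=O` Trifluoroacetyl member: `C[C:10]1=[CH:3][CH2:5][S:6](=O)(=O)[CH2:1][CH:9]=[C:4]1C(=O)C(F)(F)F>>C/[C:10]([CH:3]=[CH2:5])=[C:4](\C(=O)C(F)(F)F)[CH:9]=[CH2:1].O=[S:6]=O`

Taken from left to right as drawn, the one reaction is a cheletropic loss of sulfur dioxide from a 2,7-dihydrothiepine 1,1-dioxide to a hexa-1,3,5-triene whose middle double bond is cis along the chain and so is the other.

Same in the cyano member and the trifluoroacetyl member: the whole bond change, atom for atom. Left-hand side in each: one molecule, a seven-membered ring holding a sulfur with two oxygens on it. Going round that ring: S6, C5, C3, C10, C4, C9, C1, and C1 closes back onto S6. The drawn double bonds there are C3-C10 and C4-C9. Right-hand side in each: two molecules, free sulfur dioxide carrying S6, and an open carbon chain running C5, C3, C10, C4, C9, C1. Gone on the right: C5-S6 and C1-S6, the two bonds that held the sulfur in the ring. C5-C3, C10-C4 and C9-C1 each rise to a double bond. C3-C10 and C4-C9 each drop to a single bond.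

The one thing changed from member to member is the group on C4: a cyano group in the cyano member, a trifluoroacetyl group in the trifluoroacetyl member, each joined to C4 through its own carbon. On both sides the group stands on C4, and C4 is itself an atom whose bonds change: its double bond goes to C9 in the ring and to C10 in the chain. C4 has no bond to sulfur. C9 lies between C4 and C1; C10 and C3 lie between C4 and C5.

Structures are not part of the comparison: reactants and products are those optimised at B3LYP-D3(BJ)/def2-SVP for both levels; what is compared throughout is the electronic reaction energy in the gas phase; reaction energies are ranked with their signs, the more negative being the lower, and not ranked at 1.0 kcal/mol or less apart; a reaction energy is, for both members, the difference between the separate, relaxed molecules of the two sides, left-hand side subtracted from right-hand side.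

At B3LYP-D3(BJ)/def2-SVP the reaction energy of the cyano member is 10.4 kcal/mol and that of the trifluoroacetyl member 17.4 kcal/mol: a difference of 7.0 kcal/mol, and the cyano member lies lower.

The cyano member's reaction energy at B3LYP-D3(BJ)/def2-TZVP amounts to 14.1 kcal/mol, the trifluoroacetyl member's to 21.5 kcal/mol; the cyano member's reaction energy is the lower of the two, by 7.4 kcal/mol.

The difference, the trifluoroacetyl member's reaction energy less the cyano member's, is what a formal exchange would cost or give: the trifluoroacetyl member's reaction forwards together with the cyano member's backwards.

The cyano member's reaction energy shifts by +3.7 kcal/mol between B3LYP-D3(BJ)/def2-SVP and B3LYP-D3(BJ)/def2-TZVP; the trifluoroacetyl member's shifts by +4.1 kcal/mol; that takes the difference from +7.0 kcal/mol to +7.4 kcal/mol: a change of 0.4 kcal/mol.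

From 92 reactions of this class 128 pairs were formed and counted: a pair's difference changes by a median of 0.4 kcal/mol, against 3.4 kcal/mol for a reaction energy alone, both as sizes; in eight pairs out of ten the change is 0.8 kcal/mol or less; a lower member can be named at B3LYP-D3(BJ)/def2-SVP in 82 pairs: at B3LYP-D3(BJ)/def2-TZVP the same member is lower in 71, the other in none, and the call is too close in 11; this pair was itself counted.

If a further pair from the class is to be judged, no correction is applied: the difference at B3LYP-D3(BJ)/def2-SVP is taken over at B3LYP-D3(BJ)/def2-TZVP, and eight times out of ten that misses by 0.8 kcal/mol or less; the ranking is kept in 71 of 82 ranked pairs; for a single reaction energy the median shift is 3.4 kcal/mol, two times the difference's 0.4 kcal/mol or more; the counts compare one setting with the other and give no verdict on either level.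

This pair: a change of 0.4 kcal/mol in the difference, within the 0.8 kcal/mol that covers eight pairs in ten; the cyano member stays the lower member, at B3LYP-D3(BJ)/def2-SVP and at B3LYP-D3(BJ)/def2-TZVP.

How often such an estimate holds was counted on some computed cases of the class; for further cases it may hold less often.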